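An exam answer starts from the bonds that form and break, and the step gives them: `[Rh+2:2]<-1<-2<-3<-4(<-[n:5]5c(-c6oc7c(/c(=N/O)[cH:3]6)cc(OCCOC)cc7)cc6n(c5)ccc6)(<-[cH]5[cH]4[cH]1[cH]2[cH-]53)[O:6]C(=[O:1])C(C)(C)C>>[Rh+2:2]1<-2<-3<-4<-5(<-[cH]6[cH]2[cH]5[cH]4[cH-]36)(<-[n:5]2c(cc3cccn3c2)-c2[c:3]1/c(c1c(ccc(c1)OCCOC)o2)=N\O)<-[O:6]=C(C(C)(C)C)[OH:1]`

In the drawing Rh2-C3 and H3-O1 form while C3-H3 breaks. What happens here is a carbon-hydrogen cleavage at rhodium in which a bound carboxylate takes the hydrogen. At the start Rh2 holds cyclopentadienyl and pivalate. OrbMol v2 (a neural network potential) yielded energies and structures. The cyclopentadienyl ring lies side-on on the metal, and the pivalate sits on it through O6, leaving its other oxygen, O1, as the free end that receives H3. A further ligand on Rh2 is N5, a ring nitrogen of the pyrrole-fused pyrimidine. That pyrimidine carries a chromene at the carbon next to N5, and C3 is the chromene ring carbon that holds H3, beside the carbon with the oxime. The methoxyethoxy chain stands on the benzo ring, away from the reacting atoms. When Rh2-C3 forms, a metallacycle closes through Rh2, N5, the pyrimidine carbon, the chromene carbon and C3. In the end form O6 is the carbonyl oxygen of a pivalic acid on the metal, and O1 carries the former H3.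

The drawing leaves several matters open. Is C3 already near the metal before its hydrogen leaves? At the start C3 is within reach of Rh2, a contact that is not drawn. What charge does the complex bear, and does anything stand beside it? The system bears one positive charge, and no counterion was included.

How far has the hydrogen travelled at the saddle, and does it go in line? C3-H3 is 1.09 Å in the first minimum and 1.26 Å at the saddle. At the saddle point H3-O1 is 1.38 Å, in the second minimum 0.99 Å. At the saddle point the angle C3-H3-O1 comes to 174°. How does the metal take up the carbon? At the saddle point Rh2-C3 reads 2.16 Å; it is 2.33 Å in the first minimum and 2.06 Å in the second minimum. The angle O6-Rh2-C3 is 96° in the transition state, and the angle N5-Rh2-C3 is 78° in the transition structure and 79° in the second minimum. What happens to the ligands that stay on the metal? Rh2-O6 moves from 2.03 Å through 2.07 Å at the transition state to 2.14 Å. Rh2-N5 comes to 2.10 Å at the transition state, against 2.10 Å in the first minimum and 2.09 Å in the second minimum.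

Which energies describe the step? OrbMol v2 approximates ωB97M-V/def2-TZVPD, and a small network taught at this level on like steps corrected its electronic energies. The electronic energies hold no zero-point energy, and a hydrogen moves in this step. Energies are gas-phase electronic energy, counted from the first minimum. The path climbs to a saddle point 4.1 kcal/mol above the start. One initial conformer stands behind the barrier. Which form of the pivalate serves as the zero? The barrier is counted from the form with one free carboxylate arm, not from the chelate. The step ends 9.3 kcal/mol below its start.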